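`C[CH:6]=[N+:4]=[N-:9].C[C:5](C)=[CH:8]C=O`

Look at the ring of five atoms in which the bonds change: C6, N4 and N9 from one molecule, C5 and C8 from the other. You start with `C[CH:6]=[N+:4]=[N-:9]` and `C[C:5](C)=[CH:8]C=O`, and you finish with `C[C@H:6]1[N:4]=[N:9][C:5](C)(C)[C@@H:8]1C=O`. What has to happen? C6-C8 forms and N9-C5 forms, and these two new bonds close the ring. In the drawn product C6-N4 drops to a single bond and C8-C5 drops to a single bond. The two methyl groups stay on C5, and the aldehyde group stays on C8.

Now comes the question that this hour is about. How high is the barrier of this one saddle point? You cannot reply until you have said which kind of energy you mean and from where you count. Let us fix a convention: what follows is electronic energy at ωB97M-V/def2-TZVP on geometries from B3LYP-D3(BJ)/def2-SVP in the gas phase wherever nothing else is named, with each barrier counted from the separated molecules. With that agreed, the calculation finds an 11.4 kcal/mol barrier in electronic energy above the separated molecules at ωB97M-V/def2-TZVP//B3LYP-D3(BJ)/def2-SVP in the gas phase.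

Which number do you get once the vibrations are let in? With the zero-point term the climb becomes a 13.2 kcal/mol barrier in electronic energy with zero-point energy above the separated molecules at ωB97M-V/def2-TZVP//B3LYP-D3(BJ)/def2-SVP in the gas phase. What about enthalpy? On the geometry level itself, going from electronic energy to enthalpy at B3LYP-D3(BJ)/def2-SVP in the gas phase moves the barrier, counted from the separated molecules, by 0.8 kcal/mol, which counts as about the same. Then comes the step to free energy, and there going from electronic energy to free energy (harmonic, 1 atm) at B3LYP-D3(BJ)/def2-SVP in the gas phase raises the barrier, counted from the separated molecules, by 15.2 kcal/mol. The soft vibrations can be handled in another way, and with it the computed value is a 26.8 kcal/mol barrier in free energy (low modes after Grimme, 1 atm) above the separated molecules at ωB97M-V/def2-TZVP//B3LYP-D3(BJ)/def2-SVP in the gas phase.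

Every free energy also carries a standard state. For dissolved species the standard state is the agreed reference concentration of one mole per litre at which each species is taken to be present. Does that choice touch the number? Keeping the same handling of the soft vibrations, you arrive at a 24.9 kcal/mol barrier in free energy (low modes after Grimme, 1 M) above the separated molecules at ωB97M-V/def2-TZVP//B3LYP-D3(BJ)/def2-SVP in the gas phase.

So much for the kind of energy. From where do you count? Is there a second place to start from? For that second start you quote a 17.9 kcal/mol barrier in electronic energy above the complex of the two partners at ωB97M-V/def2-TZVP//B3LYP-D3(BJ)/def2-SVP in the gas phase. How far apart do the two zeros lie on the geometry level? There, counted from the complex of the two partners the barrier in electronic energy at B3LYP-D3(BJ)/def2-SVP in the gas phase is 7.4 kcal/mol higher than counted from the separated molecules. Keep basis-set superposition in mind: with a double-zeta basis, partners that sit close use each other's basis functions, so the complex and the saddle point both come out a few kcal/mol too low relative to the separated molecules.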